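`CC(=O)N[c:3]1nc[cH:6][n:8][n:2]1.Fc1ccc([C:9]#[CH:5])cc1`

An acetylamino group sits on C3 of `CC(=O)N[c:3]1nc[cH:6][n:8][n:2]1`, a six-membered ring of three carbons and three nitrogens, and C3 stands between N2 and the unlabelled ring nitrogen. C6 of this ring carries one hydrogen and is bonded to N8, and N8 is bonded to N2. The other reactant, `Fc1ccc([C:9]#[CH:5])cc1`, is a terminal alkyne: C5 carries one hydrogen, and C9 carries a phenyl ring with fluorine at its para position. The product side holds `CC(=O)N[c:3]1nc[cH:6][c:9](-c2ccc(F)cc2)[cH:5]1` and `[N:8]#[N:2]`.

As drawn, from left to right, this step is a Diels-Alder reaction of a triazine or pyridazine with an alkyne in which dinitrogen leaves in the same kinetic step.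

From the saddle point the path followed at this level leads down to the aromatic ring and dinitrogen and passes the bicyclic adduct's geometry without stopping at a minimum.

The first product is a pyridine, a six-membered ring with one nitrogen. Two carbon-carbon bonds are new in it: C3-C5 forms and C6-C9 forms. The carbon with the acetylamino group is thereby joined to the alkyne carbon with the hydrogen, and the ring carbon with the hydrogen is joined to the alkyne carbon with the fluorophenyl group. Two bonds of the starting ring are gone: C3-N2 breaks and N8-C6 breaks. The two alkyne carbons take the ring positions that N2 and N8 hold in the reactant. C5 stands between C3 and C9, which places the acetylamino and fluorophenyl groups on the two ring carbons flanking C5. C9 lies opposite the ring nitrogen. C5-C9 is a triple bond in the alkyne and a ring bond in the pyridine. N2 and N8 make up the second product, a molecule of two atoms joined by a triple bond.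

All energies are electronic energies in the gas phase; a reaction energy is the difference between the separate, relaxed molecules of the two sides; the geometries come from B3LYP-D3(BJ)/def2-SVP and stay the same at both levels. From M06-2X/def2-TZVP to ωB97M-V/def2-TZVP this step's reaction energy goes from -100.5 kcal/mol to -102.0 kcal/mol: the reaction energy shifts by -1.5 kcal/mol. Among the 156 steps counted for this class, the same change of level shifts the reaction energy by -1.3 kcal/mol in the median, by -2.0 kcal/mol to -0.8 kcal/mol in eight of ten; this step, one of those counted, lies inside that span. Given a further step of the class, its reaction energy at M06-2X/def2-TZVP less 1.3 kcal/mol stands for the one at ωB97M-V/def2-TZVP, allowing 0.7 kcal/mol, that span's farthest reach from its median; what the margin covers is the shift's spread among the counted steps, not the error of either level. Worked on this step, -100.5 kcal/mol less 1.3 kcal/mol makes -101.8 kcal/mol, where ωB97M-V/def2-TZVP gives -102.0 kcal/mol; the difference, 0.2 kcal/mol, is inside the margin.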